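`N#C[C:1](=[S:9])[O:3][c:7]1ccccc1`

I start with the drawing. C1 is the central carbon. It carries a cyano group, a double bond to S9 and a single bond to O3. O3 is bound to two carbons, C1 and C7. C7 is a ring carbon of a phenyl group. S9 is bound to C1 alone. Here is the step as drawn: `N#C[C:1](=[S:9])[O:3][c:7]1ccccc1>>N#C[C:1]([S:9][c:7]1ccccc1)=[O:3]`.

The step drawn here, read from left to right, is a 1,3 shift of an aryl group from oxygen to sulfur in O-aryl thiono compounds.

I compare the two sides, atom by atom. On the right, S9 is the atom bound to two carbons, C1 and C7, and O3 is bound to C1 alone. C7-S9 forms. C7-O3 breaks. The drawing changes on C1 too. O3-C1 rises to a double bond. C1-S9 drops to a single bond. The left side has a carbon-sulfur double bond, and the right side has a carbon-oxygen double bond. C1 keeps its three neighbours: the cyano carbon, O3 and S9. The phenyl ring stays whole, with its six carbons.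

I have the bonds. Now I fix my terms. Here the level is B3LYP-D3(BJ)/def2-SVP in the gas phase, energies are told in electronic energy and a barrier is measured from the minimum at the reactant end of the path, save where something else is named. Also, the bond orders are of Wiberg's kind, in the IAO basis.

C7 is the atom that changes partners. I watch its bonds to S9 and O3. In the calculation, at 25% of the stretch of the path in which the bonds change, the electronic energy at B3LYP-D3(BJ)/def2-SVP in the gas phase is 34.6 kcal/mol above the minimum at the reactant end of the path, with C7-S9 at 2.48 Å (bond order 0.20), C7-O3 at 1.70 Å (0.71).

Now I turn to the saddle point, and I take my questions one at a time. Where does the transition state lie? The transition state lies at 47% of the stretch of the path in which the bonds change.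

I hold on to that place. How high does the path stand there? The climb comes to a 43.6 kcal/mol barrier above the minimum at the reactant end of the path, in electronic energy at B3LYP-D3(BJ)/def2-SVP in the gas phase. Beside it stands a 45.5 kcal/mol barrier above the minimum at the reactant end of the path, in electronic energy at ωB97M-V/def2-TZVP//B3LYP-D3(BJ)/def2-SVP in the gas phase.

And how far has the change in bond order come at the transition state? The two forming and breaking bonds have made 54% of their change in bond order at the transition state, on average: by that measure (under 40% early, over 60% late) it is central; where it lies on the way, in per cent of the stretch, is another measure. The path has a single stage.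

Back to C7, with S9 and O3 in view. Next on the path, at 49% of the stretch of the path in which the bonds change, the electronic energy at B3LYP-D3(BJ)/def2-SVP in the gas phase is 43.6 kcal/mol above the minimum at the reactant end of the path, with C7-S9 at 2.34 Å (bond order 0.52), C7-O3 at 1.94 Å (0.37).

The point at 49% of that stretch is not the path's end: its energy stands 52.2 kcal/mol above the minimum at the product end of the path. For the whole step I write down a reaction energy that comes to -8.6 kcal/mol between the minima at the two ends of the path, in electronic energy at B3LYP-D3(BJ)/def2-SVP in the gas phase.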